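`C/[CH:3]=[C:8](/O)[CH:5]=[C:4](N)N`

Two amino groups on C4, a hydroxyl group on C8 and a methyl group on C3 stand at the reacting atoms of `C/[CH:3]=[C:8](/O)[CH:5]=[C:4](N)N>>C[CH:3]1[C:4](N)(N)[CH:5]=[C:8]1O`. In this step, as in every member of its class, a carbon-carbon bond forms, a carbon-carbon single bond becomes a double bond and two carbon-carbon double bonds become single bonds; the members are steps that start from one molecule, all from a public data set and recomputed here. The class takes in which changing bonds share an atom and leaves out all else in a structure; in size the members go up to 10 non-hydrogen atoms.

The reactant is an open chain: a methyl carbon, then C3, C8, C5 and C4 in a row, with a double bond at each of C3-C8 and C4-C5 and a single bond at C5-C8 between them. It is a conjugated diene carrying one hydroxyl group on an inner carbon and two amino groups on a terminal carbon. C3 and C5 each bear one hydrogen, and C4 and C8 bear none. The ends of the diene, C3 and C4, are the atoms that join: the C3-C4 bond forms. In the same step C3-C8 drops to a single bond, C4-C5 drops to a single bond, and C5-C8 rises to a double bond. At the saddle point these reacting atoms form a ring of four atoms. The product is a cyclobutene: C3 now bears the methyl group and a hydrogen as a saturated ring carbon, C4 bears both amino groups, and the ring double bond lies between C5 and C8, with the hydroxyl group on C8.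

The geometries come from B3LYP-D3(BJ)/def2-SVP; the barriers, electronic energies in the gas phase, count from the minimum at the reactant end of the path. The barrier of this step: 45.0 kcal/mol at B3LYP-D3(BJ)/def2-SVP; 46.4 kcal/mol at ωB97M-V/def2-TZVP; the move, +1.4 kcal/mol. Eight of ten of the 388 steps of its class computed alike show a move between -0.1 kcal/mol and +2.5 kcal/mol, with a median of +1.2 kcal/mol: this step lies inside that span. The class moves by +1.2 kcal/mol in the median, by less than its allowance; on a single step the median may help or not; for a next step of this class computed alike, add the class's median to its barrier at B3LYP-D3(BJ)/def2-SVP and allow 1.3 kcal/mol either way for the barrier at ωB97M-V/def2-TZVP: of the steps counted, eight of ten or more bear that out. 1.4 kcal/mol is this step's miss with nothing added, 0.2 kcal/mol its miss with the median added (45.0 kcal/mol gives 46.2 kcal/mol, against 46.4 kcal/mol at ωB97M-V/def2-TZVP); the second is within the allowance. This step is itself among the 388 steps counted.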